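Take the bonds that have to change in this step: `C1CCC1(c1ccc(OC(F)(F)F)cc1)[C@H](c1ncccn1)[OH:6].n1(c[n+:3]([C:8](=O)C)cc1)C.C([O-:9])(=O)C>>c1cnc([C@@H](C2(c3ccc(OC(F)(F)F)cc3)CCC2)[O:6][C:8](=O)C)nc1.CC([OH:9])=O.c1[n:3]cn(c1)C`. O6-C8 forms and H6-O9 forms, while C8-N3 breaks and O6-H6 breaks. In kind, the step is an acyl transfer from an acyl imidazolium ion to an alcohol, with a carboxylate taking the proton.

What sits on these atoms? O6 is the hydroxyl oxygen of the substrate, and H6 is the hydrogen it carries. The carbon bearing O6 also holds a pyrimidine ring and one carbon of a cyclobutane ring. That ring carbon in turn bears a benzene ring with a trifluoromethoxy group. Now look at the acetyl methylimidazolium. C8 is its carbonyl carbon, bonded to a methyl group, to the carbonyl oxygen and to N3, and N3 carries the formal positive charge of the ring. The acetate brings O9, which carries the formal negative charge. On the left of the arrow, then, C8 is bonded to N3 and H6 to O6; on the right, C8 is bonded to O6 and the former H6 to O9, and the methylimidazole stands as a neutral molecule.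

So what do you have to ask? At the transition state, how far apart are O6 and C8? Has C8-N3 stretched at all? And does H6 stand nearer to O6 or nearer to O9?

Begin with the bonds that break: you have C8-N3 at 1.46 Å at the start of the path and an O6-H6 distance of 1.00 Å at the start of the path. The calculation then has 2.07 Å for O6-C8 and 1.15 Å for H6-O9 and 1.50 Å for C8-N3 and 1.27 Å for O6-H6 at the saddle point. For the forming bonds you then read an O6-C8 distance of 1.37 Å at the path's product end and an H6-O9 distance of 0.99 Å at the end of the path.

Now the bond orders. The bond orders are of Wiberg's kind, computed with GFN2-xTB. What do you see around H6? You find a bond order of 0.33 for O6-H6 in the transition state and a bond order of 0.50 for H6-O9. Around C8 the calculation finds a bond order of 0.27 for O6-C8 and a bond order of 0.85 for C8-N3.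

And how large is the barrier? Gas-phase electronic energy is meant, measured from the minimum on the reactant side; in that minimum the molecules form one complex. The origin of the energies and geometries is OrbMol v2 (a neural network potential). The potential was built to copy ωB97M-V/def2-TZVPD. A small network taught on like steps at the potential's target DFT level adjusted the electronic energies and left the geometries unchanged. The computation yields a 4.9 kcal/mol barrier. Where does the step finish? For the whole step you have a -25.8 kcal/mol reaction energy, between the path's two minima, the products lying together as one complex. One arrangement and conformer of the partners was followed, and a lower one is not ruled out. Electronic energies include no zero-point energy, while a hydrogen moves in this step. A hydrogen bond that is not drawn joins the former H6 to a ring nitrogen (three bonds from O6) at the end. At the end of this path the imidazole has left the carbon; a shallow tetrahedral adduct on the way is not ruled out at the reference level.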